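In `C=C[C:8]#[N+:1][O-:3]` the carbon C8 carries a vinyl group on one side and is triply bonded to N1 on the other; N1 bears the formal positive charge and the terminal oxygen O3 the negative one. The partner `CO[C:9]1=[CH:7]CCC1=O` is a five-membered carbocycle with a ring double bond between C9 and C7. C9 holds a methoxy group and stands next to the ketone carbon, while C7 holds a hydrogen and is joined to a methylene group of the ring. The whole change is written as `C=C[C:8]#[N+:1][O-:3].CO[C:9]1=[CH:7]CCC1=O>>C=C[C:8]1=[N:1][O:3][C@@H:7]2CCC(=O)[C@:9]12OC`.

Reading the two sides against each other, C8-C9 forms and O3-C7 forms. The bond C8-N1, drawn triple in the reactant, drops to a double bond, and C9-C7 drops to a single bond. In the product `C=C[C:8]1=[N:1][O:3][C@@H:7]2CCC(=O)[C@:9]12OC` C9 has become a quaternary centre that keeps its methoxy group and its neighbouring ketone, and the new heterocycle shares the C9-C7 edge with the carbocycle. At the saddle point the reacting atoms form a ring of five atoms.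

The structures give the connectivity and leave the energies open. How high is the barrier, and how does its value depend on the level at which it is evaluated? The saddle point and the minima on both sides were optimised at a single level, and every other level enters as a single point on those geometries. On conventions, the level is B3LYP-D3(BJ)/def2-SVP in the gas phase and the energies are given in electronic energy, unless something else is named; a barrier is counted from the separated molecules.

For the geometry's own level the calculation gives a barrier of 10.0 kcal/mol in electronic energy above the separated molecules at B3LYP-D3(BJ)/def2-SVP in the gas phase. The accompanying quantity for the two sides is a reaction energy in electronic energy between the separate, relaxed molecules of the two sides at B3LYP-D3(BJ)/def2-SVP in the gas phase that comes to -36.5 kcal/mol.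

The remaining levels are taken by name, beginning with the one that keeps the basis set of the optimisation. The first single point yields a barrier of 10.3 kcal/mol in electronic energy above the separated molecules at PBE0-D3(BJ)/def2-SVP//B3LYP-D3(BJ)/def2-SVP in the gas phase. Set against the optimisation level, going from B3LYP-D3(BJ)/def2-SVP to PBE0-D3(BJ)/def2-SVP//B3LYP-D3(BJ)/def2-SVP, in electronic energy in the gas phase, moves the barrier, counted from the separated molecules, by 0.3 kcal/mol, which counts as about the same. The two sides are separated here by a reaction energy in electronic energy between the separate, relaxed molecules of the two sides at PBE0-D3(BJ)/def2-SVP//B3LYP-D3(BJ)/def2-SVP in the gas phase that comes to -42.0 kcal/mol.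

Next in the same basis set comes a barrier of 13.9 kcal/mol in electronic energy above the separated molecules at ωB97X-D/def2-SVP//B3LYP-D3(BJ)/def2-SVP in the gas phase. In terms of the shift, going from B3LYP-D3(BJ)/def2-SVP to ωB97X-D/def2-SVP//B3LYP-D3(BJ)/def2-SVP, in electronic energy in the gas phase, raises the barrier, counted from the separated molecules, by 3.9 kcal/mol. With the other basis set the computed value is a barrier of 18.3 kcal/mol in electronic energy above the separated molecules at ωB97X-D/def2-TZVP//B3LYP-D3(BJ)/def2-SVP in the gas phase, and going from B3LYP-D3(BJ)/def2-SVP to ωB97X-D/def2-TZVP//B3LYP-D3(BJ)/def2-SVP, in electronic energy in the gas phase, raises the barrier, counted from the separated molecules, by 8.3 kcal/mol.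

The last level differs from the optimisation level in both parts of its name. It furnishes a barrier of 15.4 kcal/mol in electronic energy above the separated molecules at M06-2X/6-311+G(d,p)//B3LYP-D3(BJ)/def2-SVP in the gas phase. Against the starting value, going from B3LYP-D3(BJ)/def2-SVP to M06-2X/6-311+G(d,p)//B3LYP-D3(BJ)/def2-SVP, in electronic energy in the gas phase, raises the barrier, counted from the separated molecules, by 5.4 kcal/mol.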